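You asked how much of this step can be worked out from the structures alone: how high is the barrier, how long are the forming bonds at the transition state, and what does that transition state look like?

Let us begin with what the forecaster could see, and what it could not. It had the structures, the bonds that change, the level, the medium and the question. It had no number from the calculation in front of it. The step as drawn is `C[N:3]=[N+:7]=[N-:4].COC(OC)/[CH:2]=[CH:6]/C>>COC(OC)[C@@H:2]1[N:3](C)[N:7]=[N:4][C@H:6]1C`. As drawn, from left to right, this step is a 1,3-dipolar cycloaddition of an azide to an alkene. Partner A is `C[N:3]=[N+:7]=[N-:4]`, which bears N3, N4 and N7, and partner B is `C/[CH:6]=[CH:2]/C(OC)OC`, which bears C2 and C6.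

Read the drawing with me. In partner A the methyl group sits on N3, N7 is the central nitrogen with the formal positive charge, and N4 is the terminal nitrogen with the formal negative charge. In partner B, C2 and C6 share the double bond. C6 carries a methyl group, and C2 carries a carbon with two methoxy groups. N3-C2 and N4-C6 are the two bonds that form. In the same step C2-C6 drops to a single bond and N3-N7 drops to a single bond. The product has a five-membered ring.

Now follow the forecaster. The forecaster reasoned that the methyl group on C6 would donate weakly and that the group on C2 would withdraw mildly. It thought the main contact would be between the filled orbital of the alkene and the empty orbital of the azide. It assumed that this empty orbital would have its largest coefficient on N4. It reasoned as well that N4 would be open to approach, and that N3 would have to reach C2 with its large substituent. The forecaster expected N4-C6 to be noticeably shorter than N3-C2 at the transition state, with a moderate difference between them. The forecaster reasoned that the barrier would come from the bending of the dipole and the pyramidalising of the alkene, and that a substituent on each alkene carbon would add a further cost. The forecaster expected a central transition state. It reasoned that both partners should already be distorted while the forming bonds would remain distant from their final lengths.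

Now to the calculation, beginning with the energy. Unless something else is named, an energy here is an electronic energy at ωB97M-V/def2-TZVP on geometries from B3LYP-D3(BJ)/def2-SVP in the gas phase and a barrier is counted from the separated molecules. Along the path the bonds change in one stage. The step as a whole comes with a reaction energy of -33.3 kcal/mol between the separate, relaxed molecules of the two sides, in electronic energy at ωB97M-V/def2-TZVP//B3LYP-D3(BJ)/def2-SVP in the gas phase. Next comes the climb itself. With the saddle point and the minima on both sides kept as optimised at B3LYP-D3(BJ)/def2-SVP, the barrier in electronic energy above the separated molecules in the gas phase comes to 13.9 kcal/mol at B3LYP-D3(BJ)/def2-SVP, 21.4 kcal/mol at B3LYP/6-31G(d), 22.1 kcal/mol at M06-2X/def2-TZVP, 17.8 kcal/mol at ωB97X-D/def2-SVP and 19.8 kcal/mol at ωB97M-V/def2-TZVP. The blind forecast of 21.0 kcal/mol for the barrier in electronic energy above the separated molecules at ωB97M-V/def2-TZVP//B3LYP-D3(BJ)/def2-SVP in the gas phase proved 1.2 kcal/mol too high, which counts as a hit.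

Turn now to the geometry of the saddle point, which has a single imaginary frequency of 394i cm-1. The optimised structure has N3-C2 measuring 2.17 Å at the transition state. The forecast of 2.30 Å for N3-C2 proved 0.13 Å too long, which counts as a hit. The other forming bond appears as N4-C6 measuring 2.12 Å. The forecast of 2.12 Å for N4-C6 proved exactly right, which counts as a hit. Setting the two side by side, N4-C6 at the transition state, 2.12 Å, is shorter than N3-C2, 2.17 Å. In the motion across the saddle point, N3-C2 makes up 42% of the stretching of the two forming bonds in the imaginary mode, and N4-C6 makes up 58% of the stretching of the two forming bonds in the imaginary mode. The finished ring has N3-C2 measuring 1.46 Å at the product end of the path and N4-C6 measuring 1.49 Å.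

How far have the bonds come by the saddle point? Bond orders are Wiberg bond orders in the IAO basis and charges are IAO charges, at B3LYP-D3(BJ)/def2-SVP. The computed structure carries N3-C2 with a bond order of 0.32 at the transition state and N4-C6 with a bond order of 0.37. Inside the partners it has N3-N7 with a bond order of 1.43, C2-C6 with a bond order of 1.51 and N7-N4 with a bond order of 2.09. Measured along the whole path, N3-C2 stands at 33% of its change in bond order, and N4-C6 stands at 37% of its change in bond order. On average the two forming bonds stand at 35% of their change in bond order. The blind forecast that the transition state would be central does not hold: the transition state is early.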